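`O=C(C[C@@:8]1([Cl:2])[N:7]=[N:6]1)C(F)(F)F`

C8-N7, C8-N6 and N7-N6 are the bonds to watch in `O=C(C[C@@:8]1([Cl:2])[N:7]=[N:6]1)C(F)(F)F>>O=C(C[C:8][Cl:2])C(F)(F)F.[N:7]#[N:6]`. As drawn, from left to right, this step is a loss of dinitrogen from a diazirine to a carbene.

Which molecule carries these bonds? The reactant holds a three-membered ring. Its members are C8, N7 and N6: one carbon and two nitrogens, with a double bond between the nitrogens, N7-N6. Each nitrogen has a single bond to C8 and no other neighbour beyond its ring partner.

What does C8 bear beyond the ring? It carries two groups: the chlorine Cl2 and a methylene group. That methylene group leads to a ketone carbonyl carbon, whose other neighbour is a trifluoromethyl group. C8 itself holds no hydrogen. Nothing in that chain changes as drawn: the methylene group, the carbonyl group and the trifluoromethyl group all reach the product unaltered.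

Which bonds change in the ring? C8-N7 breaks, and C8-N6 breaks in the same step. N7-N6 stays in place and rises to a triple bond. No bond forms between atoms that were apart in the reactant.

What is new on the product side? Two molecules now stand where there was one. N7 and N6 leave as a separate molecule, dinitrogen, each nitrogen bonded to its partner alone. The ring is gone, and C8 now bears two neighbours, Cl2 and the methylene carbon.

Barriers from the reactant at its lowest located minimum, in electronic energy, in the gas phase, on geometries optimised at B3LYP-D3(BJ)/def2-SVP. The barrier of this step: 35.2 kcal/mol at B3LYP/def2-SVP; 34.1 kcal/mol at B3LYP-D3(BJ)/def2-SVP; the move, -1.1 kcal/mol. Its class, 53 steps computed alike, has a median of -0.3 kcal/mol for that change, with eight of ten from -0.9 kcal/mol to +0.6 kcal/mol: this step lies under the lower end of that span. Between B3LYP/def2-SVP and B3LYP-D3(BJ)/def2-SVP the class's median move is small, -0.3 kcal/mol: on a next step of this class computed alike it is the allowance that counts: 0.9 kcal/mol around the barrier at B3LYP/def2-SVP with the median added, as in eight of ten or more of these steps. This step's own sum, 34.9 kcal/mol, misses its barrier at B3LYP-D3(BJ)/def2-SVP by 0.8 kcal/mol: within the allowance; the allowance is the longer of the span's two sides, so a step beyond the span's nearer end can still lie within the allowance; with nothing added the two barriers lie 1.1 kcal/mol apart; this step is one of the 53 steps counted.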